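On seeing the structures, the forecaster thought of a group transfer around a ring, with a carbon as one of the migrating partners. The drawn reaction is `N[C:1](CC[CH:7]=[CH2:9])([OH:2])[CH3:3]>>N[C:1](CC[CH:7]([CH3:9])[CH3:3])=[O:2]`. In it the hydroxyl hydrogen H2 passes from O2 to the terminal alkene carbon C9, and the methyl carbon C3 passes from C1 to the internal alkene carbon C7. The reacting atoms O2, H2, C9, C7, C3 and C1 make a ring of six atoms at the saddle point.

What would decide the height of the barrier? The forecaster reasoned that the carbon migration would govern it. It reasoned that a methyl group could not bridge two carbons well, and that C3 would need long, weak partial bonds to both C1 and C7. The forecaster argued that the amino and hydroxyl groups on C1 should ease the departure of C3, and that the chain should reach the cyclic shape at little cost. Even so, a very high barrier was expected, above that of a plain hydrogen transfer of this type. The C3-C1 bond was expected to be stretched a long way at the saddle point. The forecaster judged the hydrogen transfer to be the easier part, and it thought that C9-H2 should stand between made and unmade. The forecaster concluded that the carbon-carbon bond would have to give way substantially ahead of its replacement, so it expected a central transition state.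

What has to be known now is the geometry. The methyl carbon comes up for inspection with C3-C1 measuring 1.54 Å at the reactant end of the path and C3-C1 measuring 2.31 Å at the transition state. On that distance, the forecast of 2.15 Å for C3-C1 was 0.16 Å too short. Where does the hydrogen sit? The optimised saddle point has C9-H2 measuring 1.55 Å, beside O2-H2 measuring 1.10 Å. The forecast of 1.45 Å for C9-H2 was 0.10 Å too short, which counts as a hit.

Lengths alone do not tell how far each bond has changed, and for that a measure must be fixed: the charges are IAO charges and the bond orders are of Wiberg's kind, in the IAO basis, at B3LYP-D3(BJ)/def2-SVP. By this measure C3-C1 stands at 68% of its change in bond order at the transition state, while C7-C3 stands at 40% of its change in bond order. For the hydrogen, O2-H2 stands at 33% of its change in bond order and C9-H2 stands at 27% of its change in bond order. Over the whole ring, the four forming and breaking bonds have made 42% of their change in bond order on average. As to the place of the saddle point along the path, the blind forecast that the transition state would be central holds: this is a central transition state.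

How high does it lie? A convention is needed here: what follows is electronic energy at ωB97M-V/def2-TZVP on geometries from B3LYP-D3(BJ)/def2-SVP in the gas phase wherever nothing else is named, with each barrier counted from the minimum at the reactant end of the path. The calculation gives a barrier of 78.6 kcal/mol in electronic energy above the minimum at the reactant end of the path at ωB97M-V/def2-TZVP//B3LYP-D3(BJ)/def2-SVP in the gas phase. Against this number, the blind forecast of 62.0 kcal/mol for the barrier in electronic energy above the minimum at the reactant end of the path at ωB97M-V/def2-TZVP//B3LYP-D3(BJ)/def2-SVP in the gas phase was 16.6 kcal/mol too low.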